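Study notes, the step as drawn: `CC(C)(C)[C:4]1=[CH:2][CH:6]=[CH:5]C1.N#C[C:8]#[CH:1]>>CC(C)(C)[C@:4]12C[C@H:5]([CH:6]=[CH:2]1)[CH:1]=[C:8]2C#N`. C4 carries the tert-butyl group and C8 carries the cyano group, while C5 and C1 each carry a hydrogen. A methylene links C4 and C5 inside the five-membered ring. C4-C8 and C5-C1 form. C2-C6 rises to a double bond, C4-C2 and C6-C5 drop to single bonds, and C8-C1 goes from triple to double.

The step drawn here, read from left to right, is a Diels-Alder reaction with an alkyne as the dienophile.

The forecaster expected the tert-butyl group on C4 to hinder the approaching alkyne and raise the barrier somewhat. The forecaster reasoned that the meeting of that group with the cyano group on neighbouring C8 should cost energy at the transition state. The forecaster thought the cyano group would lower the barrier against a plain alkyne. The forecaster reasoned that the ring would keep the two diene ends in the reactive geometry. An alkyne should also give a somewhat higher barrier than the matching alkene. The forecaster inferred a figure for the barrier from these opposing pulls. For the whole step, the forecaster reasoned that trading two pi bonds for two sigma bonds would release a great deal of energy. The forecaster expected the bicyclic product to give some of that back.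

Now the real numbers. For everything below, the level is ωB97M-V/def2-TZVP//B3LYP-D3(BJ)/def2-SVP in the gas phase, the energies are given in electronic energy and a barrier is counted from the separated molecules, unless something else is named. The saddle point sits at a barrier of 15.5 kcal/mol in electronic energy above the separated molecules at ωB97M-V/def2-TZVP//B3LYP-D3(BJ)/def2-SVP in the gas phase. On that number, the blind forecast of 19.0 kcal/mol for the barrier in electronic energy above the separated molecules at ωB97M-V/def2-TZVP//B3LYP-D3(BJ)/def2-SVP in the gas phase proved 3.5 kcal/mol too high.

That is one barrier among several for the same saddle point, so I go through the kinds of energy in turn. Zero-point energy comes next, and the step then has a barrier of 16.8 kcal/mol in electronic energy with zero-point energy above the separated molecules at ωB97M-V/def2-TZVP//B3LYP-D3(BJ)/def2-SVP in the gas phase. Enthalpy gives a barrier of 16.2 kcal/mol in enthalpy above the separated molecules at ωB97M-V/def2-TZVP//B3LYP-D3(BJ)/def2-SVP in the gas phase. Going from electronic energy to enthalpy at B3LYP-D3(BJ)/def2-SVP in the gas phase moves the barrier, counted from the separated molecules, by 0.7 kcal/mol: the two values count as about the same.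

The free energy of activation is the Gibbs energy gap between the transition state and the separated molecules, the quantity that enters a rate constant. The harmonic treatment gives a barrier of 28.5 kcal/mol in free energy (harmonic, 1 atm) above the separated molecules at ωB97M-V/def2-TZVP//B3LYP-D3(BJ)/def2-SVP in the gas phase. Going from electronic energy to free energy (harmonic, 1 atm) at B3LYP-D3(BJ)/def2-SVP in the gas phase raises the barrier, counted from the separated molecules, by 13.0 kcal/mol. Treating the low modes differently gives a barrier of 28.6 kcal/mol in free energy (low modes after Grimme, 1 atm) above the separated molecules at ωB97M-V/def2-TZVP//B3LYP-D3(BJ)/def2-SVP in the gas phase. Changing the standard state in the harmonic treatment gives a barrier of 26.6 kcal/mol in free energy (harmonic, 1 M) above the separated molecules at ωB97M-V/def2-TZVP//B3LYP-D3(BJ)/def2-SVP in the gas phase. The low-mode treatment on that standard state gives a barrier of 26.7 kcal/mol in free energy (low modes after Grimme, 1 M) above the separated molecules at ωB97M-V/def2-TZVP//B3LYP-D3(BJ)/def2-SVP in the gas phase.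

Now where the step leads. The two sides differ by a reaction energy of -40.3 kcal/mol in electronic energy between the separate, relaxed molecules of the two sides at ωB97M-V/def2-TZVP//B3LYP-D3(BJ)/def2-SVP in the gas phase. The blind forecast of -33.0 kcal/mol for the reaction energy in electronic energy between the separate, relaxed molecules of the two sides at ωB97M-V/def2-TZVP//B3LYP-D3(BJ)/def2-SVP in the gas phase proved 7.3 kcal/mol too high. The path has a reaction energy of -36.1 kcal/mol in electronic energy between the minima at the two ends of the path at ωB97M-V/def2-TZVP//B3LYP-D3(BJ)/def2-SVP in the gas phase. The same path also has a reaction energy of -32.1 kcal/mol in electronic energy between the minima at the two ends of the path at B3LYP-D3(BJ)/def2-SVP in the gas phase.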